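`C[C:8](=[CH2:1])[CH-:9][N+:3]#[C:6]c1ccc(C(F)(F)F)cc1`

Which bonds have to be made and broken among the labelled atoms C1, C6, C8, C9 and N3 is read from the reaction as drawn: `C[C:8](=[CH2:1])[CH-:9][N+:3]#[C:6]c1ccc(C(F)(F)F)cc1>>C[C:8]1=[CH:9][N:3]=[C:6](c2ccc(C(F)(F)F)cc2)[CH2:1]1`. As drawn, from left to right, this step is a 1,5-electrocyclisation of a C-vinyl nitrile ylide. C6-C1 is the new bond on the product side, and no connection between two atoms is gone. The reactant is an open chain with two formal charges, plus on N3 and minus on C9, and it is neutral overall. N3 stands between C9 and C6, and a triple bond joins it to C6. C6 bears a benzene ring, which carries a trifluoromethyl group in the position para to C6. C9 bears one hydrogen and is bonded to C8. C8 carries a methyl group and a double bond to C1, a terminal methylene carbon with two hydrogens. The product is a five-membered ring of four carbons and one nitrogen, in the sequence C1, C8, C9, N3, C6, and no atom in it has a formal charge. In this ring, C8-C1 drops to a single bond and C9-C8 rises to a double bond. C6-N3, triple in the reactant, is drawn double in the product. C1 lies between C6 and C8 and is the one ring atom with two hydrogens. C9 is the one ring atom with a single hydrogen, and N3 bears neither a hydrogen nor a substituent. The benzene ring on C6 is attached directly to the new ring, beside N3 and C1. The two levels differ in how the energy is computed, not in the structures: the geometries are those of B3LYP-D3(BJ)/def2-SVP; by reaction energy is meant the difference between the reactant and the product, each at its lowest located minimum; all energies are electronic energies in the gas phase. At B3LYP-D3(BJ)/def2-SVP this step's reaction energy is -43.4 kcal/mol; at B3LYP-D3(BJ)/def2-TZVP it is -41.6 kcal/mol, a shift of +1.8 kcal/mol. Within the class, over 99 counted steps, the same change of level shifts the reaction energy by +1.2 kcal/mol in the median, by +0.6 kcal/mol to +1.9 kcal/mol in eight of ten; this step is among those counted and lies inside that span. Given a further step of the class, add 1.2 kcal/mol to its reaction energy at B3LYP-D3(BJ)/def2-SVP to estimate the one at B3LYP-D3(BJ)/def2-TZVP, give or take 0.7 kcal/mol (how far that span reaches from its median); the margin tells how well the one level can stand in for the other in this class, not how accurate either is. Applied to this step, the rule turns -43.4 kcal/mol into -42.2 kcal/mol (plus 1.2 kcal/mol); at B3LYP-D3(BJ)/def2-TZVP the calculation gives -41.6 kcal/mol, 0.6 kcal/mol away, inside the margin. With the geometries unchanged, a better level, ωB97M-V/def2-TZVP, gives this step a reaction energy of -50.8 kcal/mol.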